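In `C[C:1]#[N+:8][CH2-:2]`, C1 carries a methyl group and is tied to N8 by a triple bond. N8 bears the formal positive charge and is bonded to C2, a methylene end with the formal negative charge. In `C[C:6]#[C:5]c1ccccc1Cl`, C6 carries a methyl group and C5 carries a chlorophenyl group, with the chlorine on the ring carbon next to the one bound to C5. C6-C5 is the triple bond of this molecule. The whole step is drawn as `C[C:1]#[N+:8][CH2-:2].C[C:6]#[C:5]c1ccccc1Cl>>C[C:1]1=[N:8][CH2:2][C:5](c2ccccc2Cl)=[C:6]1C`.

The step drawn here, read from left to right, is a 1,3-dipolar cycloaddition of a nitrile ylide to an alkyne.

Two bonds form, C1-C6 and C2-C5. Each joins an end of the three-atom chain to one carbon of the triple bond: the methyl-bearing C1 meets the methyl-bearing C6, and the methylene end C2 meets C5, which holds the chlorophenyl group. The product is a five-membered ring with one nitrogen in it. N8 stands in that ring between C1 and C2, and C1-N8 and C6-C5 are drawn double there, where the reactants have them triple. The two methyl groups stand on neighbouring ring carbons, and the chlorophenyl group stands next to the methylene. The benzene ring and its chlorine are drawn alike on both sides.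

Throughout, unless something else is named, an energy here is an electronic energy at B3LYP-D3(BJ)/def2-SVP in the gas phase, and a barrier is counted from the complex of the two partners. By bond order is meant the Wiberg bond order in the IAO basis.

Following the path from the reactant end, the place to find is the transition state. Where does it lie? The transition state comes at 29% of the stretch of the path in which the bonds change. The bonds to read there are C1-C6 and C2-C5: at 29% of the stretch of the path in which the bonds change the electronic energy at B3LYP-D3(BJ)/def2-SVP in the gas phase is 11.7 kcal/mol above the complex of the two partners, with C1-C6 at 2.33 Å (bond order 0.24), C2-C5 at 2.63 Å (0.16).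

How high is the barrier to this ring closure? The calculation finds a barrier of 11.7 kcal/mol in electronic energy above the complex of the two partners at B3LYP-D3(BJ)/def2-SVP in the gas phase. Beside it stands a barrier of 13.3 kcal/mol in electronic energy above the complex of the two partners at ωB97M-V/def2-TZVP//B3LYP-D3(BJ)/def2-SVP in the gas phase.

How far have the bond changes come at that transition state? Judged by how far the bond changes have come at the transition state, 19% on average (under 40% early, over 60% late), the transition state is early; the per cent of the stretch says where it lies on the way, which is another measure. The path runs in one stage.

What do C1-C6 and C2-C5 look like toward the close of the stretch? At 98% of the stretch of the path in which the bonds change the electronic energy at B3LYP-D3(BJ)/def2-SVP in the gas phase is 60.1 kcal/mol below the complex of the two partners, with C1-C6 at 1.59 Å (bond order 1.01), C2-C5 at 1.65 Å (0.93).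

At 98% of that stretch the path is not yet at its end: the energy there lies 23.0 kcal/mol above the minimum at the product end of the path. The step as a whole has a -83.1 kcal/mol reaction energy in electronic energy between the minima at the two ends of the path at B3LYP-D3(BJ)/def2-SVP in the gas phase.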